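`CC(C)(C)[C@@H:7](C)[C:1](=O)[CH:3]=[N+:8]=[N-:9]`

A tert-butyl group, a methyl group and a hydrogen sit on C7, and C7 stands next to the carbonyl carbon C1, in the reaction `CC(C)(C)[C@@H:7](C)[C:1](=O)[CH:3]=[N+:8]=[N-:9]>>CC(C)(C)[C@@H:7](C)[CH:3]=[C:1]=O.[N:8]#[N:9]`.

As drawn, from left to right, this step is a Wolff rearrangement.

What is the molecule on the left? It is the diazo ketone `C[C@@H:7]([C:1](=O)[CH:3]=[N+:8]=[N-:9])C(C)(C)C`, a single molecule. Its carbonyl carbon C1 is bonded to C7 on one side and to C3 on the other. C3 bears one hydrogen and the diazo group, drawn with a formal positive charge on N8 and a formal negative charge on N9. C7 is a stereocentre, drawn with one definite configuration.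

What stands on the right? Two molecules: the ketene `C[C@@H:7]([CH:3]=[C:1]=O)C(C)(C)C`, in which C3 links C7 to C1, and dinitrogen `[N:8]#[N:9]`, which consists of N8 and N9 alone.

Which bond is new on the product side? C7-C3 forms, and the carbon that bears the tert-butyl group is thereby attached to C3 in place of C1.

Which bonds are gone? C7-C1 breaks. C3-N8 breaks, and no bond joins the nitrogen pair to carbon on the product side.

Which bonds are drawn with a new multiplicity? C1-C3 rises to a double bond, and N8-N9 rises to a triple bond. Both formal charges are absent on the product side.

The class is one in which one molecule becomes two; geometries, harmonic frequencies and energies are all computed at B3LYP-D3(BJ)/def2-SVP in the gas phase; a reaction energy here is the product side's energy less the reactant side's, taken between the separate, relaxed molecules of the two sides; 298.15 K, every species an ideal gas at 1 atm. In electronic energy the reaction energy is -21.3 kcal/mol, in free energy -34.6 kcal/mol: this step's correction comes to -13.3 kcal/mol. By itself the entropy term is -11.3 kcal/mol: each of the two products has translation and rotation of its own, where the one reactant had a single share; zero-point energy and thermal enthalpy make up the other -2.0 kcal/mol of the correction. Across all classes, over 8,144 computed steps in which one molecule becomes two (none larger than 24 non-hydrogen atoms), around a median of -15.1 kcal/mol, four in five of the corrections lie from -17.1 kcal/mol to -13.3 kcal/mol; so a step of no known class is estimated by its electronic reaction energy less 15.1 kcal/mol, with 2.0 kcal/mol as the margin. That margin comes from the steps counted, most of which lose a small molecule, and does not hold for every class: many steps that split a molecule take off about 18 kcal/mol. Counting this class alone, 110 steps give a median correction of -12.7 kcal/mol, four in five between -13.3 kcal/mol and -12.1 kcal/mol; the step told here stands at the lower end of that range. The reaction energy in free energy of a further step of this class is estimated by its electronic reaction energy less 12.7 kcal/mol, the margin being 0.6 kcal/mol (how far that range reaches from its median); neither margin says how accurate a reaction energy is at this level: each measures the spread of the correction. This step by the coarser rule: -36.4 kcal/mol, against -34.6 kcal/mol from the calculation, a gap of 1.8 kcal/mol, inside that rule's margin of 2.0 kcal/mol. The class's rule, worked likewise: -21.3 kcal/mol less 12.7 kcal/mol gives -34.0 kcal/mol, 0.6 kcal/mol from the computed -34.6 kcal/mol, inside the class's margin of 0.6 kcal/mol; here the class's rule comes nearer. With the geometries unchanged, a better level, ωB97M-V/def2-TZVP, gives this step an electronic reaction energy of -32.8 kcal/mol.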